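What did the forecaster have to go on? Only the drawn molecules, the list of bonds that change and the question asked; no energy, no length, no bond order. The whole step is `Cl/[CH:2]=[CH:5]/[CH:6]=[CH2:8].CO[C:9]1=[CH:7]CCC1=O>>CO[C@@:9]12C(=O)CC[C@@H:7]1[C@@H:2](Cl)[CH:5]=[CH:6][CH2:8]2`, and partner A is `[CH2:8]=[CH:6]/[CH:5]=[CH:2]/Cl`, which bears C2, C5, C6 and C8, and partner B is `CO[C:9]1=[CH:7]CCC1=O`, which bears C7 and C9. In partner A the chlorine sits on C2 and the chain of four carbons ends at the methylene carbon C8. In partner B the ring has five atoms, C9 bears the methoxy group and is joined to the carbonyl carbon, and C7 bears one hydrogen. C8-C9 forms and C2-C7 forms, so a new ring closes.

From these structures the forecaster reasoned toward a barrier. It reasoned that the carbonyl group should make the double bond of the ring reactive, and that the methoxy group would push electron density back and partly cancel this. The chlorine was thought to be a weak donor that would make the chain a little slower to react. The forecaster assumed that turning the chain into the shape needed for ring closure would cost something as well. The barrier was expected to lie above that of a plain cycloaddition.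

On the two new bonds, the forecaster argued that C7 should be the more electrophilic and the more open end of the double bond. It reasoned that C9 would be harder to reach, since it carries both the methoxy group and the carbonyl carbon. The bond to C7 was expected to be the shorter one at the saddle point and the bond to C9 the longer one. The forecaster pictured all changing bonds as only partly rearranged, and it concluded that the transition state would be central.

What has to be known first is whether the located structure is a true saddle point. The frequency analysis shows a single imaginary frequency of 517i cm-1, and the path runs in one stage. Where do the reacting atoms stand? They form a ring of six atoms in the exo arrangement.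

How long is the bond at the methoxy-bearing carbon? The optimised structure has C8-C9 at 2.59 Å at the transition state; the forecast of 2.45 Å for C8-C9 was 0.14 Å too short, which counts as a hit. And the bond at the chlorine-bearing carbon? Here the geometry shows C2-C7 at 2.01 Å; the forecast of 2.15 Å for C2-C7 was 0.14 Å too long, which counts as a hit.

Lengths alone do not tell how much bonding there is, and a definition is needed: by bond order is meant the Wiberg bond order in the IAO basis, by charge the IAO charge, at B3LYP-D3(BJ)/def2-SVP. With that settled, the bond order of C8-C9 at the transition state, 0.20, is smaller than that of C2-C7, 0.50. Which of the two carries the motion across the saddle point? Of the stretching of the two forming bonds in the imaginary mode, C2-C7 makes up 86%. How much of the journey has been made? C8-C9 stands at 20% of its change in bond order at the transition state, and C2-C7 stands at 51% of its change in bond order. In the mean, the two forming bonds have made 35% of their change in bond order on average. On the place of the saddle point along the path, the blind forecast that the transition state would be central does not hold: the saddle point is early.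

What does it cost each molecule to reach this geometry? The electronic distortion energy of partner B at B3LYP-D3(BJ)/def2-SVP in the gas phase, 12.4 kcal/mol, is smaller than that of partner A, 21.5 kcal/mol. Against this stands an electronic interaction energy of -20.7 kcal/mol between the two distorted partners at the transition state at B3LYP-D3(BJ)/def2-SVP in the gas phase.

The height remains, and a height needs a convention: barriers are counted from the separated molecules; unless something else is named they are given in electronic energy, in the gas phase, at PBE0-D3(BJ)/def2-TZVP//B3LYP-D3(BJ)/def2-SVP. How much does the answer depend on the functional? One other method yields a 21.1 kcal/mol barrier in electronic energy above the separated molecules at M06-2X/def2-TZVP//B3LYP-D3(BJ)/def2-SVP in the gas phase. At the reference level the climb comes out as a 16.3 kcal/mol barrier in electronic energy above the separated molecules at PBE0-D3(BJ)/def2-TZVP//B3LYP-D3(BJ)/def2-SVP in the gas phase. The blind forecast of 21.0 kcal/mol for the barrier in electronic energy above the separated molecules at PBE0-D3(BJ)/def2-TZVP//B3LYP-D3(BJ)/def2-SVP in the gas phase was 4.7 kcal/mol too high.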